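Start with the groups on the reacting atoms, as drawn: `[H]/N=[C:5](\[C:1](N)=O)[NH:3][C:8](=O)N=C>>C=N[C:8](=O)[C:1](N)=O.N=[C:5]=[NH:3]`. A carbon-carbon bond forms, a carbon-carbon bond breaks, a carbon-nitrogen bond breaks and a carbon-nitrogen single bond becomes a double bond: this pattern the step shares with the other members of its class, steps that start from one molecule, all from two public data sets, all recomputed alike. Membership goes by the changing bonds and by which of them share an atom, not by what else the molecule bears; the largest member has 10 non-hydrogen atoms.

C5 is the carbon of an amidine-type unit: it has a double bond to an imine nitrogen that carries one hydrogen, a single bond to N3 and a single bond to C1. C1 is the carbonyl carbon of a primary amide, with its oxygen and its amino group. N3 carries one hydrogen and links C5 to C8. C8 is a second carbonyl carbon, and its other nitrogen is an imine nitrogen with a double bond to a methylene end. Along the open chain the reacting atoms run C1, C5, N3, C8, with the two carbonyl carbons at the ends of that run and no bond between them in the reactant.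

In the step C8-C1 forms, joining those two carbons. C1-C5 breaks and N3-C8 breaks, which cuts the C5 and N3 stretch out of the chain. N3-C5 rises to a double bond. At the saddle point C1, C5, N3 and C8 form a ring of four atoms. In `C=N[C:8](=O)[C:1](N)=O` C1 now bears C8 in place of C5 and C8 bears C1 in place of N3, which puts the two carbonyl groups directly side by side. The other product, `N=[C:5]=[NH:3]`, is the parent carbodiimide: C5 bears its two nitrogens alone, each by a double bond, and each nitrogen carries one hydrogen.

Counted from the minimum at the reactant end of the path: electronic energies, gas phase, geometries from B3LYP-D3(BJ)/def2-SVP throughout. At B3LYP-D3(BJ)/def2-SVP this step's barrier is 86.6 kcal/mol, at ωB97M-V/def2-TZVP 88.6 kcal/mol: a move by +2.0 kcal/mol. In its class, 162 steps computed alike, the same change comes to +2.0 kcal/mol in the median and to between -2.4 kcal/mol and +4.5 kcal/mol in eight of ten: this step lies inside that span. The class moves by +2.0 kcal/mol in the median, by less than its allowance; on a single step the median may help or not; for a next step of this class computed alike, add the class's median to its barrier at B3LYP-D3(BJ)/def2-SVP and allow 4.4 kcal/mol either way for the barrier at ωB97M-V/def2-TZVP: the sum lay that near in eight of ten or more of the steps counted. With nothing added this step's barriers at B3LYP-D3(BJ)/def2-SVP and at ωB97M-V/def2-TZVP lie 2.0 kcal/mol apart; adding the median gives 88.6 kcal/mol and leaves 0.0 kcal/mol: within the allowance. The 162 steps counted include this step.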